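Two bonds have to be made in `FC(F)[C:5]#[N+:9][S-:1].C[C:6](C)=[CH:3]c1ncco1>>C[C:6]1(C)[S:1][N:9]=[C:5](C(F)F)[C@H:3]1c1ncco1`: C5-C3 and S1-C6. In the drawn structures no bond breaks outright, yet two multiple bonds are each reduced by one order: C5-N9 drops to a double bond from the triple bond drawn, and C3-C6 drops to a single bond.

In `FC(F)[C:5]#[N+:9][S-:1]` the carbon C5 carries a difluoromethyl group and is triply bonded to N9, which bears the formal positive charge; N9 is bonded to S1, which bears the formal negative charge. The partner `C[C:6](C)=[CH:3]c1ncco1` is an alkene with its double bond between C3 and C6: C6 bears two methyl groups, and C3 bears one hydrogen and the oxazole ring, attached through the ring carbon that stands between its nitrogen and its oxygen.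

The three atoms C5, N9 and S1 add across the two atoms C3 and C6. Of the two ways to pair the ends, the drawn product has the one in which S1 is joined to C6, the carbon with the two methyl groups, and C5 to C3, the carbon with the oxazole ring. The product `C[C:6]1(C)[S:1][N:9]=[C:5](C(F)F)[C@H:3]1c1ncco1` has a new five-membered ring of sulfur, nitrogen and three carbons. In it S1 is bonded to N9 and to C6, N9 has a double bond to C5, and C5 still bears the difluoromethyl group. C3, now bonded to C5, C6, the oxazole ring and a hydrogen, is a stereocentre, drawn in one configuration. The formal charges on N9 and S1 are gone in the product. S1-C6 and C5-C3 form in the same step, through one saddle point.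

No structure was relaxed in a solvent: each number there rests on single points at the gas-phase geometries and is set against the gas phase; energies are electronic, at B3LYP-D3(BJ)/def2-SVP, the barrier counted from the complex of the two partners; 0.5 kcal/mol or less counts as about the same. The calculation finds a barrier of 15.0 kcal/mol in the gas phase for this step. With the conductor-like model, acetonitrile lowers the barrier by 0.7 kcal/mol; toluene lowers it by 0.4 kcal/mol: the second counts as about the same as in the gas phase. With SMD, acetonitrile lowers the barrier by 0.3 kcal/mol; toluene raises it by 0.5 kcal/mol: both count as about the same as in the gas phase. Between the conductor-like model and SMD the barrier differs most for toluene: by 0.9 kcal/mol, SMD's being the higher. By charge is meant the IAO charge. The labelled atoms are, as drawn, C5, N9 and S1 of the three-atom chain and C3 and C6 of the alkene; at them C5-C3 and S1-C6 form, C5-N9 drops to a double bond and C3-C6 drops to a single bond. The labelled atoms bear about as much charge, whatever its sign, at the transition state as at the reactant end of the path. Of every 100 steps computed alike whose labelled atoms bear about as much charge, signs aside, at the transition state, acetonitrile in the conductor-like model lowers the barrier in 48, leaves it about the same in 35 and raises it in 17: this step is one of the 48 with the lower barrier; in SMD acetonitrile leaves this step's barrier about the same.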